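`CN(Cc1ccccc1)c1n[c:7](C)[c:2]([N+:4]([O-])=[O:3])[c:1](-[n:5]2[c:9]([CH3:6])nc[cH:11]2)[n:10]1`
`O=C(c1sc2ccccc2c1Cl)[NH:20][n:16]1c(=O)c2ccccc2[n:18][c:19]1-[c:14]1[cH:13]ccc[c:17]1[N+:12](=O)[O-]`

The part that moves is the single bond between two rings: N5-C1 in `CN(Cc1ccccc1)c1n[c:7](C)[c:2]([N+:4]([O-])=[O:3])[c:1](-[n:5]2[c:9]([CH3:6])nc[cH:11]2)[n:10]1`, molecule A, and C19-C14 in `O=C(c1sc2ccccc2c1Cl)[NH:20][n:16]1c(=O)c2ccccc2[n:18][c:19]1-[c:14]1[cH:13]ccc[c:17]1[N+:12](=O)[O-]`, molecule B. Which of these two axes is harder to turn? Each shows the passage of two joined aromatic rings through one plane. Both drawings put a six-membered ring with two ring nitrogens at one end of the axis. The other end is where they part: molecule A attaches a five-membered ring through its nitrogen N5, and molecule B attaches a benzene ring through its carbon C14. OrbMol v2 (a neural network potential) gave the structures and energies. Begin with the atoms that flank each axis, the ones that pass each other during the turn. Around N5-C1 of molecule A, C2 bears a nitro group, N10 is bare, C9 bears a methyl group and C11 bears a hydrogen. Of the four atoms beside the axis of molecule B, N18 is bare, N16 bears a nitrogen substituent, C13 bears a hydrogen and C17 bears a nitro group. That substituent on N16 is N20, an amide nitrogen. Counting starts at the starting form, with gas-phase electronic energy. The calculation locates a saddle point 4.4 kcal/mol above the start for molecule A and a saddle point 12.6 kcal/mol above the start for molecule B. One starting conformer of each molecule was followed. Follow molecule A first, with H6 on the methyl group of C9, H11 on C11 and N4 as the nitro nitrogen. At the top of the barrier C9 of molecule A faces N10 and C11 faces C2. On the edge where C9 of molecule A faces N10, the closest contact at the top of the barrier is H6···N10 at 2.58 Å. On the edge where C11 of molecule A faces C2, the closest contact at the top of the barrier is H11···N4 at 2.24 Å. The angle between the two ring planes of molecule A is about 40° in the starting form, 2° at the top of the barrier and about 35° in the final form. At the top of the barrier the torsion C9-N5-C1-C2 of molecule A comes to 176°. The group joined through C2-N4 of molecule A turns as well. Now look at the axis itself and at the angle on the C11 side. N5-C1 of molecule A is 1.40 Å at all three points. The angle C11-N5-C1 of molecule A goes from 126° in the starting form to 127° at the top of the barrier and to 126° in the final form. Past the top, the five-membered ring settles on its other side. The second minimum of molecule A sits 1.6 kcal/mol above the first. That gives 2.8 kcal/mol for the reverse step of molecule A. Now take molecule B, with H13 on C13 and N12 as the nitro nitrogen. At the top of the barrier N16 of molecule B faces C13 and N18 faces C17. Where N16 of molecule B passes C13, the nearest approach is N20···H13 at 2.15 Å. The twist about C19-C14 of molecule B reads 3° at the top of the barrier, against about 85° in the starting form and about 60° in the final form. A turn about C17-N12 of molecule B comes with the motion. The end of molecule B lies 5.1 kcal/mol above the start. The potential approximates ωB97M-V in def2-TZVPD. Keep the limits of the search in view as well. One way over the top was located for each molecule, and more may exist. Now set the two side by side and answer your question. Molecule B has the higher barrier, 8.2 kcal/mol above that of molecule A. Remember what else the drawings carry: molecule A has a methyl group on C7 and a ring substituent nitrogen holding a methyl and a benzyl group, while molecule B has a benzene ring fused to its six-membered ring, and its amide runs on to a fused ring system with sulfur and chlorine. These molecules differ in more than the groups beside the axis.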